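Student: If a paper quotes a barrier for this fragmentation, how far does that number depend on the level behind it?

Tutor: Let us begin with the molecule, `C[C@H:3](N)[NH:8][C:6](=O)O`. C3 carries four things: a methyl group, a free amino group, the hydrogen H3 and the nitrogen N8. N8 in turn bears one hydrogen and is joined to C6, the carbon of a carboxyl group with its carbonyl oxygen and its hydroxyl group. The products are `[H]/[N:8]=[C:3](\C)N` and `O=[CH:6]O`. Reading one side against the other tells us what has to happen. H3 leaves C3 and ends on C6, so C3-H3 breaks and C6-H3 forms. The link between the two fragments, N8-C6, breaks. What remains between C3 and N8, the bond C3-N8, rises to a double bond. At the saddle point the reacting atoms C3, H3, C6 and N8 form a ring of four atoms.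

The saddle point and the minima on both sides of it were optimised once, and each further level is a single point on those structures. A word on conventions before any energy: barriers are counted from the minimum at the reactant end of the path; unless something else is named they are given in electronic energy, in the gas phase, at B3LYP-D3(BJ)/def2-SVP.

How high is the climb at the geometry's own level, and what does each of the other levels make of it? For this hydrogen transfer, the barrier in electronic energy above the minimum at the reactant end of the path in the gas phase, always with the saddle point and the minima on both sides as optimised at B3LYP-D3(BJ)/def2-SVP, comes to 75.2 kcal/mol at B3LYP-D3(BJ)/def2-SVP, 75.8 kcal/mol at B3LYP/def2-SVP, 78.1 kcal/mol at M06-2X/def2-TZVP and 76.8 kcal/mol at ωB97M-V/def2-TZVP.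

What do the same levels give for the energy between the two ends of the path? The geometry's own level yields a 4.7 kcal/mol reaction energy in electronic energy between the minima at the two ends of the path at B3LYP-D3(BJ)/def2-SVP in the gas phase. Next comes a 3.5 kcal/mol reaction energy in electronic energy between the minima at the two ends of the path at B3LYP/def2-SVP//B3LYP-D3(BJ)/def2-SVP in the gas phase. The third level in our order has an 8.7 kcal/mol reaction energy in electronic energy between the minima at the two ends of the path at M06-2X/def2-TZVP//B3LYP-D3(BJ)/def2-SVP in the gas phase. The fourth returns an 8.1 kcal/mol reaction energy in electronic energy between the minima at the two ends of the path at ωB97M-V/def2-TZVP//B3LYP-D3(BJ)/def2-SVP in the gas phase.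

Now to your question proper, the shifts of the barrier, level by level in the same order. In electronic energy in the gas phase, the change from B3LYP-D3(BJ)/def2-SVP to B3LYP/def2-SVP//B3LYP-D3(BJ)/def2-SVP moves the barrier, counted from the minimum at the reactant end of the path, by 0.6 kcal/mol, which counts as about the same. In electronic energy in the gas phase, the change from B3LYP-D3(BJ)/def2-SVP to M06-2X/def2-TZVP//B3LYP-D3(BJ)/def2-SVP raises the barrier, counted from the minimum at the reactant end of the path, by 2.9 kcal/mol. In electronic energy in the gas phase, the change from B3LYP-D3(BJ)/def2-SVP to ωB97M-V/def2-TZVP//B3LYP-D3(BJ)/def2-SVP raises the barrier, counted from the minimum at the reactant end of the path, by 1.6 kcal/mol.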